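`CO[C:2]([CH:1]=[CH2:8])=[CH2:3].N#C/[CH:5]=[CH:6]/Cl`

The ring in which the bonds change has six atoms, running C8, C1, C2, C3, C5, C6 and back to C8. Four of them form the carbon chain of the diene `CO[C:2]([CH:1]=[CH2:8])=[CH2:3]`. There, C2 is doubly bonded to the methylene end C3, and C1 is doubly bonded to the methylene end C8. The inner carbon C2 carries a methoxy group through its oxygen, and the inner carbon C1 carries one hydrogen. The other two ring atoms come from the alkene `N#C/[CH:5]=[CH:6]/Cl`, drawn as the (E) isomer, in which a double bond joins C5 and C6. C5 bears a cyano group and C6 a chlorine atom, and each of the two also bears one hydrogen.

The two molecules join at the ends of the diene: C8-C6 forms and C3-C5 forms. The methylene end beside the methoxy-bearing carbon is thus joined to the cyano-bearing carbon, and the other methylene end to the chlorine-bearing carbon. In the same step, C1-C2 rises to a double bond, C8-C1 drops to a single bond, C2-C3 drops to a single bond and C6-C5 drops to a single bond.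

The product is `CO[C:2]1=[CH:1][CH2:8][C@@H:6](Cl)[C@H:5](C#N)[CH2:3]1`, a six-membered carbon ring with one double bond, between C2 and C1. The methoxy group stays on C2, and C1 keeps its hydrogen. C3 and C8 are now ring methylene groups. The cyano group stands on C5 and the chlorine atom on the neighbouring C6, and both carbons are stereocentres as drawn. One ring atom, C3, lies between C5 and C2, while C6 is three bonds from C2 along either path round the ring.

For this reaction's class there is a card, counted over 49 reactions that we computed ourselves; as drawn, each is a Diels-Alder reaction, and each has a path that joins its two ends; all of them are computed here along the path that puts the dienophile's carbonyl, cyano or nitro group endo (under the diene, towards its two inner carbons) and places the carbon that bears it 1,3 to the diene's substituted carbon on the new ring, and pair a 2-substituted open-chain diene with an (E)-1,2-disubstituted alkene. The level is ωB97M-V/def2-TZVP//B3LYP-D3(BJ)/def2-SVP in the gas phase, the energies are electronic, and a barrier counts from the separated molecules. The card's median barrier is 19.3 kcal/mol, and eight of ten of its barriers lie between 15.5 kcal/mol and 25.4 kcal/mol. As an estimate for a member left out, the median of the others has a mean absolute error of 3.1 kcal/mol; for 37% of the members it lies within two kcal/mol. The card's estimate for this reaction, made without it, comes to 19.3 kcal/mol. The calculation gives a barrier of 21.3 kcal/mol. Among the card's barriers this one lies inside the span that holds eight of ten. The estimate missed by 2.0 kcal/mol, too low; that is smaller than the card's mean error of 3.1 kcal/mol. At the saddle point, for C8-C6 eight of ten of the card's reactions have 2.07 Å to 2.22 Å, the card estimates 2.15 Å, and the calculation gives 2.18 Å; for C3-C5 eight of ten of the card's reactions have 2.24 Å to 2.47 Å, the card estimates 2.33 Å, and the calculation gives 2.28 Å. Judged by how far the bond changes have come, the transition state is early.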